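`COc1ccccc1[C:5]#[N+:6][O-:8].Cl[CH:3]=[CH2:1]>>COc1ccccc1[C:5]1=[N:6][O:8][CH2:1][C@H:3]1Cl`

`O=[N+]([O-])c1ccc([C:5]#[N+:6][O-:8])cc1.Cl[CH:3]=[CH2:1]>>O=[N+]([O-])c1ccc([C:5]2=[N:6][O:8][CH2:1][C@@H:3]2Cl)cc1`

The pair shown is made of two reactions of a single class: from left to right as drawn, a 1,3-dipolar cycloaddition of a nitrile oxide to an alkene each time.

One group is changed from one member to the other: the 2-methoxyphenyl member has a 2-methoxyphenyl ring on C5, and the 4-nitrophenyl member has a 4-nitrophenyl ring there. On the left-hand side of each reaction stand two molecules: the aryl nitrile oxide, with its chain of C5, N6 and O8, and chloroethene, with chlorine on C3 and a methylene end at C1. On the right-hand side stands one molecule with a five-membered ring, made up of C5, N6, O8, C1 and C3. In both reactions the right-hand side has two bonds that the left-hand side lacks: C5-C3 forms and O8-C1 forms. No link between two atoms is gone from the drawing. C3-C1, double on the left, drops to a single bond, and C5-N6, triple on the left, is a double bond on the right. The formal plus on N6 and the formal minus on O8 are gone on the right. The changed ring is bonded directly to C5 on both sides: it sits on an atom whose bonds change. The methoxy group of the 2-methoxyphenyl member stands on the ring carbon next to the one bonded to C5; the nitro group of the 4-nitrophenyl member stands on the ring carbon opposite that one, across the benzene ring.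

Reaction energies are ranked with their signs, the more negative being the lower, and not ranked at 1.0 kcal/mol or less apart; one definition serves both members: right-hand side less left-hand side, taken between the separate, relaxed molecules of the two sides; reactants and products keep the structures optimised at B3LYP-D3(BJ)/def2-SVP, where their harmonic frequencies are computed as well; only the kind of energy changes; level and medium stay B3LYP-D3(BJ)/def2-SVP and the gas phase; each free energy is that of ideal gases at 1 atm and 298.15 K; a product that is one molecule has less free motion than the two reactants had, and only the free energy counts that loss of entropy.

In electronic energy the reaction energy of the 2-methoxyphenyl member is -42.4 kcal/mol and that of the 4-nitrophenyl member -44.1 kcal/mol: the 4-nitrophenyl member is lower in reaction energy by 1.7 kcal/mol.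

The 2-methoxyphenyl member's reaction energy in free energy amounts to -24.6 kcal/mol, the 4-nitrophenyl member's to -26.6 kcal/mol, so that the 4-nitrophenyl member lies 2.0 kcal/mol lower.

Run the 4-nitrophenyl member's reaction forwards and the 2-methoxyphenyl member's backwards, on paper: the energy of that exchange is the 4-nitrophenyl member's reaction energy less the 2-methoxyphenyl member's.

The step from electronic energy to free energy changes the reaction energy of the 2-methoxyphenyl member by +17.8 kcal/mol and that of the 4-nitrophenyl member by +17.5 kcal/mol; the difference between the two changes by 0.3 kcal/mol, from -1.7 kcal/mol to -2.0 kcal/mol.

For 865 pairs from 961 reactions of the class, a reaction energy shifts by 17.2 kcal/mol in the median, a difference by 0.5 kcal/mol (sizes only); eight in ten differences change by 1.0 kcal/mol at most; of 624 pairs with a lower member in electronic energy, that member is still the lower in free energy in 553, the other one in none, and the call is too close in 71; this pair was itself counted.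

If a further pair from the class is to be judged, take the difference as it stands in electronic energy and use that value in free energy: eight pairs out of ten stay within 1.0 kcal/mol; of the 624 ranked pairs the ranking survives in 553; the 0.5 kcal/mol of a difference compares with 17.2 kcal/mol for a reaction energy on its own: at least double; what is measured is the change of the kind of energy, not the error of the harmonic treatment.

This pair: a change of 0.3 kcal/mol in the difference, within the 1.0 kcal/mol that covers eight pairs in ten; the ranking is the same both times: the 4-nitrophenyl member lies lower in electronic energy and in free energy.

How often such an estimate holds was counted on some computed cases of the class; for further cases it may hold less often.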